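Let us draw `C[C@@H:4]1[O:5][CH2:1][C@H:3](C)[O:6]1` and read it before anything else. It is a five-membered ring with two oxygens. C4 sits between O5 and O6 and bears a methyl group. C3 is bonded to O6, bears the other methyl group, and is the ring neighbour of C1. C1 is a methylene carbon bonded to O5, and H1 is one of its two hydrogens.

On the right of the board we have `C[CH2:3][CH:1]=[O:5]` and `C[CH:4]=[O:6]`. Comparing the drawings, two ring bonds to oxygen are gone: O5-C4 breaks and C3-O6 breaks. H1 changes its carbon: C1-H1 breaks and C3-H1 forms. What remains of the ring is two carbonyl groups: C1-O5 rises to a double bond, and C4-O6 rises to a double bond. The reacting atoms at the saddle point form a ring of six, H1 included.

So we have questions. How stretched are the two carbon-oxygen bonds at the saddle point? Where does H1 sit between its two carbons? Is the hydrogen shift as advanced as the ring opening?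

For the oxygen bonds, we hold O5-C4 and C3-O6 against O5-C4 measuring 1.42 Å in the reactant as the data set optimised it and C3-O6 measuring 1.42 Å. The calculation gives that C3-O6 at the transition state, 2.10 Å, is longer than O5-C4, 2.02 Å. For the hydrogen, the calculation gives that C3-H1 at the transition state, 1.57 Å, is longer than C1-H1, 1.23 Å.

Lengths alone do not tell us shares of change, and for those we need a convention: charges are IAO charges and bond orders are Wiberg bond orders in the IAO basis, at B3LYP-D3(BJ)/def2-SVP on the data set's geometries. On the hydrogen side the calculation gives that C1-H1 has made 37% of its change in bond order at the transition state, and C3-H1 has made 29% of its change in bond order. On the oxygen side it gives that O5-C4 has made 66% of its change in bond order, and C3-O6 has made 73% of its change in bond order. Setting ring opening against hydrogen shift: C3-O6 is further along than C3-H1 at the transition state, and at the transition state, C1-H1 is less advanced than O5-C4. How even is the whole set? The calculation gives a synchronicity of 0.76 at the transition state.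

Are the carbonyl groups already visible? The calculation gives a C1-O5 bond order of 1.29 at the transition state and a C4-O6 bond order of 1.55.

Does the saddle point look like the reactant or like the products? By the calculation, the four forming and breaking bonds have made 51% of their change in bond order on average at the transition state, and this is a central transition state.

Only now do we ask about height. A word on bookkeeping: energies are given in electronic energy with zero-point energy at ωB97X-D3/def2-TZVP in the gas phase, unless something else is named, and a barrier is counted from the reactant as the data set optimised it. The energies at ωB97X-D3/def2-TZVP are those of the data set of Grambow, Pattanaik and Green; the set checked that the motion of the imaginary mode fits the bonds that change and reports no path followed down from the saddle point; bond orders, charges and any energy named at B3LYP-D3(BJ)/def2-SVP are ours, on the data set's geometries. For the climb the calculation gives a barrier of 66.5 kcal/mol in electronic energy with zero-point energy at ωB97X-D3/def2-TZVP in the gas phase (above the reactant as the data set optimised it). How do the two sides compare? The calculation gives a reaction energy of 3.1 kcal/mol in electronic energy with zero-point energy at ωB97X-D3/def2-TZVP in the gas phase (between the two sides as the data set optimised them). For the way back the calculation gives a reverse barrier of 63.5 kcal/mol in electronic energy with zero-point energy at ωB97X-D3/def2-TZVP in the gas phase (above the products as the data set optimised them together, as one complex).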